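`[BH3-:6][NH3+:8].C[C:5](C)=[N:7]c1ccco1>>[BH2:6][NH2:8].C[CH:5](C)[NH:7]c1ccco1`

`[BH3-:6][NH3+:8].C[C:5](C)=[N:7]c1cccc(F)c1>>[BH2:6][NH2:8].C[CH:5](C)[NH:7]c1cccc(F)c1`

Taken from left to right as drawn, each of the two reactions is a transfer of two hydrogens from an amine borane to an imine.

Single change between the two: the group on N7 is 2-furyl in the 2-furyl member and 3-fluorophenyl in the 3-fluorophenyl member. Left-hand side of each reaction: the amine borane, with B6 bonded to N8, H6 on B6 and H8 on N8, formal minus on B6 and formal plus on N8; beside it the imine, where C5 carries two methyl groups and a double bond to N7. Right-hand side of each: the neutral molecule of B6 and N8, with two hydrogens on each of these atoms, and the amine, with the former H6 on C5 and the former H8 on N7. New on the right, in both members: H8-N7 and H6-C5. Gone from the left: H8-N8 and B6-H6. C5-N7 drops to a single bond. The varied group is bonded directly to N7 on both sides, on an atom whose bonds change. In the 2-furyl member, the ring oxygen stands next to the ring carbon bonded to N7. In the 3-fluorophenyl member, one ring carbon separates the carbon bearing fluorine from the carbon bonded to N7.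

Lower means further towards the negative; at 1.0 kcal/mol or less apart, two reaction energies are too close to call; the reaction energies compared are electronic ones, for the gas phase; the structures of reactants and products were optimised once, at B3LYP-D3(BJ)/def2-SVP, and both levels use them; for both members the reaction energy is taken between the separate, relaxed molecules of the two sides, right-hand side less left-hand side.

The 2-furyl member has a reaction energy of -24.8 kcal/mol at B3LYP/def2-SVP, the 3-fluorophenyl member one of -29.3 kcal/mol; the two differ by 4.5 kcal/mol, with the 3-fluorophenyl member the lower.

The 2-furyl member's reaction energy at B3LYP-D3(BJ)/def2-SVP amounts to -25.4 kcal/mol, the 3-fluorophenyl member's to -29.6 kcal/mol; the two differ by 4.2 kcal/mol, with the 3-fluorophenyl member the lower.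

Run the 3-fluorophenyl member's reaction forwards and the 2-furyl member's backwards, on paper: the energy of that exchange is the 3-fluorophenyl member's reaction energy less the 2-furyl member's.

Between B3LYP/def2-SVP and B3LYP-D3(BJ)/def2-SVP the shifts in reaction energy are -0.6 kcal/mol for the 2-furyl member, -0.3 kcal/mol for the 3-fluorophenyl member; with its sign, the difference is -4.5 kcal/mol before and -4.2 kcal/mol after the change, 0.3 kcal/mol apart.

For this class the count runs over 152 pairs, which draw on 126 reactions: by size, reaction energies shift by 0.3 kcal/mol in the median and differences change by 0.2 kcal/mol; eight in ten differences change by no more than 0.7 kcal/mol; a lower member is named at B3LYP/def2-SVP in 98 pairs; at B3LYP-D3(BJ)/def2-SVP that member stays lower in 90, gives way in none, and the call is too close in 8; this pair is one of the pairs counted for the class.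

If a pair is a new one of this class, carry the difference at B3LYP/def2-SVP over unchanged; eight times out of ten the difference at B3LYP-D3(BJ)/def2-SVP lies within 0.7 kcal/mol of that; of the 98 ranked pairs the ranking survives in 90; for a single reaction energy the median shift is 0.3 kcal/mol: above a difference's 0.2 kcal/mol, yet under twice that; the 0.7 kcal/mol reflects how the differences scatter, not how accurate either level is.

This pair: a change of 0.3 kcal/mol in the difference, within the 0.7 kcal/mol that covers eight pairs in ten; the ranking is the same both times: the 3-fluorophenyl member lies lower at B3LYP/def2-SVP and at B3LYP-D3(BJ)/def2-SVP.

How often such an estimate holds was counted on some computed cases of the class; for further cases it may hold less often.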